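All four reacting atoms of `O=[C:4]1[CH2:3][CH:7](O)[NH:6]1` lie in one ring, that of a beta-lactam, and each carries its own groups: C4 bears the carbonyl oxygen, N6 one hydrogen, C7 one hydrogen and a hydroxyl group, and C3 two hydrogens. Round the four-membered ring, C4 is bonded to N6, N6 to C7, C7 to C3, and C3 back to C4. The amide unit therefore spans C4 and N6, and the hydroxyl group stands on the ring carbon that is bonded to the nitrogen. The step as drawn is `O=[C:4]1[NH:6][CH:7](O)[CH2:3]1>>[H]/[N:6]=[CH:7]/O.O=[C:4]=[CH2:3]`. A class means here the same pattern of bonds that form, break or change their order, between the same elements; its members are steps of two public data sets, computed anew. One molecule enters and two leave, so the step is a fragmentation of the ring. Two ring bonds break, C7-C3 and N6-C4, and these two share no atom. The other two ring bonds, C3-C4 and C7-N6, remain, and each rises to a double bond. At the saddle point the reacting atoms form a ring of four atoms. Neither product holds a ring. One fragment, `[H]/[N:6]=[CH:7]/O`, is formimidic acid: its new carbon-nitrogen double bond joins N6, still with its hydrogen, to C7, still with its hydrogen and hydroxyl group. The other fragment, `[CH2:3]=[C:4]=O`, is ketene: its new carbon-carbon double bond joins C3, with its two hydrogens, to C4, whose only neighbours are now C3 and the carbonyl oxygen. Electronic energies in the gas phase, barriers from the minimum at the reactant end of the path; both levels on geometries from B3LYP-D3(BJ)/def2-SVP. At B3LYP/def2-SVP this step's barrier is 54.6 kcal/mol, at B3LYP-D3(BJ)/def2-SVP 54.1 kcal/mol: a move by -0.5 kcal/mol. Over 85 steps of the class, computed alike, that change has a median of -0.5 kcal/mol; its middle eight tenths run from -0.8 kcal/mol to +0.1 kcal/mol: this step lies inside that span. The class's median move, -0.5 kcal/mol, is small: what counts on a next step of this class computed alike is the allowance: the barrier at B3LYP/def2-SVP with the median added came within 0.6 kcal/mol of the barrier at B3LYP-D3(BJ)/def2-SVP in eight of ten or more of these steps. For this step the sum is 54.1 kcal/mol and the barrier at B3LYP-D3(BJ)/def2-SVP 54.1 kcal/mol: 0.0 kcal/mol apart, within the allowance; with nothing added the two barriers lie 0.5 kcal/mol apart; this step is itself among the 85 steps counted.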